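`C[c:2]1[n:1][c:5](C)[nH][c:9]1O`

Start with the bonds, class. One new bond is needed: C9-C5 forms. Look at the labelled reaction, `C[c:2]1[n:1][c:5](C)[nH][c:9]1O>>C[C:2]1=[N:1][C:5]2(C)N[C:9]12O`, and follow it atom by atom. In the reactant `C[c:2]1[n:1][c:5](C)[nH][c:9]1O` you see a five-membered ring holding two nitrogen atoms, with a methyl group on C2, a methyl group on C5 and a hydroxyl group on C9. C9 and C5 are both joined to the ring nitrogen that carries a hydrogen, but they have no link to each other. What happens when they join? A small ring of C9, C5 and that nitrogen closes, and the product `C[C:2]1=[N:1][C:5]2(C)N[C:9]12O` is bicyclic, with two rings sharing the new bond. The drawing of the product also places a double bond at C2-N1.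

At the saddle point C9 and C5 form a ring of three atoms with the spectator nitrogen that carries a hydrogen, while the reacting atoms C5, N1, C2 and C9 form the larger ring beside it. The saddle point and the minima on both sides of it were optimised at B3LYP-D3(BJ)/def2-SVP, and every other level is a single point on those geometries.

Now you need an energy, and an energy needs a convention. Here it is: what follows is electronic energy at B3LYP-D3(BJ)/def2-SVP in the gas phase wherever nothing else is named, with each barrier counted from the minimum at the reactant end of the path.

How high is the climb? For this ring closure the calculation gives a 103.8 kcal/mol barrier in electronic energy above the minimum at the reactant end of the path at B3LYP-D3(BJ)/def2-SVP in the gas phase. And where does the path end? At the product side the calculation gives a reaction energy in electronic energy between the minima at the two ends of the path at B3LYP-D3(BJ)/def2-SVP in the gas phase that comes to 78.3 kcal/mol.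

What is left of these two values once the dispersion term is taken away? The calculation then gives a 104.0 kcal/mol barrier in electronic energy above the minimum at the reactant end of the path at B3LYP/def2-SVP//B3LYP-D3(BJ)/def2-SVP in the gas phase. Put side by side, at B3LYP-D3(BJ)/def2-SVP, in electronic energy, the D3(BJ) dispersion term moves the barrier, counted from the minimum at the reactant end of the path, by 0.2 kcal/mol, which counts as about the same. For the product end it gives a reaction energy in electronic energy between the minima at the two ends of the path at B3LYP/def2-SVP//B3LYP-D3(BJ)/def2-SVP in the gas phase that comes to 78.0 kcal/mol.

Which level remains? One with another functional and another basis set. There the calculation gives a 101.2 kcal/mol barrier in electronic energy above the minimum at the reactant end of the path at M06-2X/def2-TZVP//B3LYP-D3(BJ)/def2-SVP in the gas phase, and for the two ends of the path a reaction energy in electronic energy between the minima at the two ends of the path at M06-2X/def2-TZVP//B3LYP-D3(BJ)/def2-SVP in the gas phase that comes to 72.3 kcal/mol. How does that barrier stand against the one you met at the start? According to the calculation, in electronic energy in the gas phase, the change from B3LYP-D3(BJ)/def2-SVP to M06-2X/def2-TZVP//B3LYP-D3(BJ)/def2-SVP lowers the barrier, counted from the minimum at the reactant end of the path, by 2.6 kcal/mol.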